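Take the structures as drawn, and look at which groups sit on or next to the reacting atoms: `Clc1ccc([N:1]=[N+:9]=[N-:4])cc1.C[C:5]1=[CH:3]C1>>C[C@@:5]12C[C@@H:3]1[N:4]=[N:9][N:1]2c1ccc(Cl)cc1`. The step drawn here, read from left to right, is a 1,3-dipolar cycloaddition of an azide to an alkene.

Start with the azide, `Clc1ccc([N:1]=[N+:9]=[N-:4])cc1`. What sits on N1? A benzene ring, and that ring carries a chlorine atom at the position para to N1. The nitrogen chain runs from N1 through N9 to N4, with double bonds drawn between neighbours. N9 carries a formal positive charge. N4, the terminal nitrogen, carries a formal negative charge and bears no other group.

Now the alkene, `C[C:5]1=[CH:3]C1`. It is a three-membered carbon ring, and its double bond is C5-C3. What sits on those two carbons? C5 carries a methyl group, C3 carries one hydrogen, and a methylene group links the two and closes the ring. The two ends of the double bond therefore differ, and the azide has two different ends as well.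

Which end meets which? As drawn, N1, the nitrogen with the aryl ring, is joined to C5, the carbon with the methyl group. N4 is joined to C3, the carbon with the hydrogen.

Which bonds change? Two bonds form: N1-C5 and N4-C3. C5-C3 drops to a single bond, and N1-N9 drops to a single bond. N4-N9 is drawn as a double bond on both sides of the arrow, and the drawn product carries no formal charges.

What is new in the product, `C[C@@:5]12C[C@@H:3]1[N:4]=[N:9][N:1]2c1ccc(Cl)cc1`? A ring runs through N1, N9, N4, C3 and C5, and it shares C5 and C3 with the three-membered carbon ring. C5 now bears N1 beside its methyl group, C3 bears N4 beside its hydrogen, and N1 bears C5 beside its aryl ring.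

In this class two molecules meet at the saddle point; level, geometries and harmonic frequencies: B3LYP-D3(BJ)/def2-SVP; ideal gases, 298.15 K, 1 atm each; barriers count from the separated molecules. The Gibbs free energy of activation is the electronic barrier plus the changes in zero-point energy and thermal enthalpy, plus the entropy term, which is minus the temperature times the change in entropy. A correction of +13.1 kcal/mol leads from 9.1 kcal/mol in electronic energy to 22.2 kcal/mol in free energy. Two molecules become one unit at the saddle point, so free motion turns into vibration: the entropy term alone comes to +12.7 kcal/mol. Over 470 counted reactions of the class: a median of +13.9 kcal/mol, +12.9 kcal/mol to +15.1 kcal/mol for four in five; here it lies inside that range. Among these reactions a correction of +13.9 kcal/mol brought the electronic barrier to the one in free energy, within a margin of 1.2 kcal/mol, in at least four cases in five. Here: 9.1 kcal/mol plus 13.9 kcal/mol makes 23.0 kcal/mol, against 22.2 kcal/mol computed: 0.8 kcal/mol apart, inside the margin.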